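`COC(=O)c1cc[c:2](-[c:1]2[n:6][o:4][c:8](=O)[o:7]2)cn1`

The ring on the left of the drawing has five atoms: C1, N6, O4, C8 and O7. C1 is bonded to N6 and O7 in the ring, N6 is bonded to O4, and both O4 and O7 sit on C8, which also carries a carbonyl oxygen. Outside the ring, C1 holds the pyridine ring through C2, and that pyridine has a methyl ester group on a carbon next to its nitrogen. The step as drawn is `COC(=O)c1cc[c:2](-[c:1]2[n:6][o:4][c:8](=O)[o:7]2)cn1>>COC(=O)c1cc[c:2]([N:6]=[C:1]=[O:7])cn1.O=[C:8]=[O:4]`.

As drawn, from left to right, this step is a loss of carbon dioxide from a dioxazolone to an isocyanate (the Lossen type).

Reading the drawing bond by bond, C2-N6 forms, while C2-C1, N6-O4 and C8-O7 break. The pyridine ring moves from C1 to N6, C1-O7 and C8-O4 rise to double bonds, and C8 leaves with O4 as carbon dioxide.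

The forecaster reasoned that the weak N6-O4 bond would be the natural trigger. The forecaster reasoned that the ester-bearing pyridine would be a reluctant migrating group. The forecaster expected N6-O4 to change before C2-C1. The shift of C2 from C1 to N6 should come past the transition state. The forecaster reasoned that the path would run in two stages through a single saddle. The forecaster judged that the transition state would be central. The forecaster thought that the electron-poor pyridine would add a little to the cost of the barrier.

For the numbers that come next, energies are given in electronic energy at B3LYP-D3(BJ)/def2-SVP in the gas phase, unless something else is named, and a barrier is counted from the minimum at the reactant end of the path. The bond orders are of Wiberg's kind, in the IAO basis and the charges are IAO charges.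

Take the ring bonds C8-O7 and N6-O4, and the distance from C2 to N6: at 1% of the stretch of the path in which the bonds change the electronic energy at B3LYP-D3(BJ)/def2-SVP in the gas phase is 10.7 kcal/mol above the minimum at the reactant end of the path, with C2-N6 at 2.40 Å (bond order 0.01), C2-C1 at 1.50 Å (1.00), N6-O4 at 1.44 Å (0.96), C8-O7 at 1.52 Å (0.83).

Where does the transition state lie? The transition state lies at 38% of the stretch of the path in which the bonds change. The height of this saddle comes out as a 44.9 kcal/mol barrier in electronic energy above the minimum at the reactant end of the path at ωB97M-V/def2-TZVP//B3LYP-D3(BJ)/def2-SVP in the gas phase. The same saddle has a 42.4 kcal/mol barrier in electronic energy above the minimum at the reactant end of the path at B3LYP-D3(BJ)/def2-SVP in the gas phase. The blind forecast of 32.0 kcal/mol for the barrier in electronic energy above the minimum at the reactant end of the path at B3LYP-D3(BJ)/def2-SVP in the gas phase was 10.4 kcal/mol too low.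

How far have the four bonds come at this saddle? The blind forecast that the transition state would be central holds: the four forming and breaking bonds have made 45% of their change in bond order at the transition state, on average: by that measure (under 40% early, over 60% late) it is central; where it lies on the way, in per cent of the stretch, is another measure.

Do the bonds change together or one after the other? The blind forecast that the path would run in two stages does not hold: along the path the bonds change in one stage. The forecast that N6-O4 would change before C2-C1 along the path holds: along the path N6-O4 changes before C2-C1. Bond by bond, N6-O4 reaches half of its change at 32% of the stretch of the path in which the bonds change, and C2-C1 reaches half of its change at 63% of that stretch.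

Now turn to C2, the atom that passes from C1 to N6: at 75% of the stretch of the path in which the bonds change the electronic energy at B3LYP-D3(BJ)/def2-SVP in the gas phase is 9.6 kcal/mol above the minimum at the reactant end of the path, with C2-N6 at 1.63 Å (bond order 0.73), C2-C1 at 1.77 Å (0.32), N6-O4 at 2.50 Å (0.01), C8-O7 at 2.53 Å (0.02). At 75% of that stretch the path is not yet at its end: the energy there lies 57.2 kcal/mol above the minimum at the product end of the path. The whole step has a -47.6 kcal/mol reaction energy in electronic energy between the minima at the two ends of the path at B3LYP-D3(BJ)/def2-SVP in the gas phase.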